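Notes to self on the allyl ether rearrangement. The forecaster's first thought on seeing `[CH2:2]=[CH:4][CH2:8][O:7][c:10]1[cH:1][cH:11][cH:12][c:5](Cl)[cH:9]1` next to `[CH2:8]=[CH:4][CH2:2][C@H:9]1[C:10](=[O:7])[CH:1]=[CH:11][CH:12]=[C:5]1Cl` was that the bond changes should all happen in a single event around a ring of six atoms: O7, C8, C4, C2, C9 and C10. Reading the labelled reaction `Cl[c:5]1[cH:12][cH:11][cH:1][c:10]([O:7][CH2:8][CH:4]=[CH2:2])[cH:9]1>>Cl[C:5]1=[CH:12][CH:11]=[CH:1][C:10](=[O:7])[C@@H:9]1[CH2:2][CH:4]=[CH2:8]` for myself: O7-C8 breaks, C9-C2 forms, and the allyl double bond moves over, so that C8-C4 rises to a double bond while C4-C2 drops to a single bond. C10-O7 rises to a double bond, giving a carbonyl group at C10. C9 ends up with four single bonds, and its ring neighbour C5 carries the chlorine.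

How the forecaster got to a barrier. It reasoned that the ring gives up its cyclic conjugation, so the step should cost energy overall. It thought the chlorine on C5, next door to the receiving carbon C9, should leave little room for the incoming chain, and should also make C9 a slightly poorer nucleophile, so the barrier should sit a bit above that of the ether lacking the chlorine. It also reasoned that there is no donor group to help cleavage at C8, so nothing should pull the barrier down.

How it got to the geometry. It expected bond breaking to lead: the carbon-oxygen bond should already be clearly stretched while the new carbon-carbon bond should still be long, since, in its reasoning, C9 should be reluctant to pyramidalize until the oxygen has let go. On position along the path, it weighed the energy cost and the lost ring conjugation, and its committed guess was a central transition state.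

Now the calculation. The saddle point is a chair ring of six atoms, and it shows lengths of 2.20 Å for C9-C2 and 2.11 Å for O7-C8 at the transition state. For reference, the path has an O7-C8 distance of 1.42 Å at the reactant end of the path and a C9-C2 distance of 1.57 Å at the product end of the path. The saddle point carries a single imaginary frequency of 386i cm-1. A convention is needed for what comes next: the bond orders are of Wiberg's kind, in the IAO basis and the charges are IAO charges, at B3LYP-D3(BJ)/def2-SVP. With that in hand, O7-C8 has covered 68% of the way to its product bond order at the transition state, whereas C9-C2 has covered 39% of the way to its product bond order. For the pair, on average the two forming and breaking bonds stand at 54% of their change in bond order. As for the look of the path, along the path the bonds change in one stage.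

Energies. Convention again: barriers are counted from the reactant at its lowest located minimum; unless something else is named they are given in electronic energy, in the gas phase, at ωB97X-D/def2-SVP//B3LYP-D3(BJ)/def2-SVP. This level of theory gives a barrier of 40.7 kcal/mol, and for the whole step a reaction energy of 7.8 kcal/mol between the separate, relaxed molecules of the two sides at ωB97X-D/def2-SVP. The functional matters for my own bookkeeping: on this one geometry the barrier comes to 32.8 kcal/mol at B3LYP-D3(BJ)/def2-SVP, 31.1 kcal/mol at B3LYP-D3(BJ)/def2-TZVP, 39.9 kcal/mol at M06-2X/def2-TZVP, 35.9 kcal/mol at PBE0-D3(BJ)/def2-SVP and 40.7 kcal/mol at ωB97X-D/def2-SVP.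

Verdicts, guess by guess. On the height: the blind forecast of 34.0 kcal/mol for the barrier in electronic energy above the reactant at its lowest located minimum at ωB97X-D/def2-SVP//B3LYP-D3(BJ)/def2-SVP in the gas phase came out 6.7 kcal/mol too low. On the new carbon-carbon bond: the blind forecast of 2.30 Å for C9-C2 at the transition state came out 0.10 Å too long, which counts as a hit. On the carbon-oxygen bond: the forecast of 2.02 Å for O7-C8 came out 0.09 Å too short, which counts as a hit. On where the saddle point sits: the blind forecast that the transition state would be central holds: the transition state is central.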